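Groups at the reacting atoms, read straight off the drawing `C[CH:9]=[N+:1]=[N-:6].COC(=O)C1=CC(=O)[CH:4]=[CH:7]C1=O>>COC(=O)C1=CC(=O)[C@@H:4]2[N:6]=[N:1][C@H:9](C)[C@@H:7]2C1=O`: a methyl group and one hydrogen on C9, and a ring carbonyl group next to each of C4 and C7. The step drawn here, read from left to right, is a 1,3-dipolar cycloaddition of a diazo compound to an alkene.

Left side, two molecules. One is diazoethane, a chain of C9, N1 and N6 drawn with two double bonds along it, a formal plus on N1 and a formal minus on N6. The other is a quinone: a six-membered ring with two carbonyl groups, two ring carbons between them on either side, and a methyl ester group on one ring carbon. C4 and C7 are the two hydrogen-bearing carbons of the ring double bond that has no ester group on it. The two ends differ as drawn: the carbonyl group beside C7 is attached to the ester-bearing ring carbon, and the carbonyl group beside C4 is attached to the ring carbon that bears hydrogen.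

Right side, one molecule. C9-C7 forms, and N6-C4 forms. C9-N1 drops to a single bond, C7-C4 drops to a single bond, and no bond breaks outright. The atoms C4, N6, N1, C9 and C7 close a five-membered ring with a nitrogen-nitrogen double bond in it, fused to the six-membered ring along C4-C7. The formal charges on N1 and N6 are gone. C4, C7 and C9 are drawn as stereocentres, each with one hydrogen.

The class is one in which two molecules become one; the geometries, the harmonic frequencies and the energies all come from one level, B3LYP-D3(BJ)/def2-SVP in the gas phase; each reaction energy is the difference between the separate, relaxed molecules of the two sides: what the product side has, less what the reactant side has; free energies are for ideal gases at 298.15 K, each species at 1 atm. The electronic reaction energy of this step, -28.9 kcal/mol, becomes -10.5 kcal/mol in free energy: the correction amounts to +18.4 kcal/mol. The entropy term alone comes to +15.3 kcal/mol: the product is one molecule where two moved and turned freely, and that motion is now vibration; the rest of the correction, +3.1 kcal/mol, is zero-point energy and thermal enthalpy. Over all 22,021 computed steps in which two molecules become one, whatever their class, none larger than 28 non-hydrogen atoms, the median correction is +18.1 kcal/mol, four in five from +16.1 kcal/mol to +19.7 kcal/mol; without a class to go by, the estimate is the electronic reaction energy plus 18.1 kcal/mol, give or take 2.0 kcal/mol. The margin is too narrow for some kinds of joining, though, whose correction is only about 15 kcal/mol. +18.4 kcal/mol is the median correction of 719 counted steps of this one class; four in five of them lie from +17.2 kcal/mol to +19.5 kcal/mol; this step lies inside that range. Knowing the class sharpens the estimate: add 18.4 kcal/mol to the electronic reaction energy of a further step to reach the one in free energy, margin 1.2 kcal/mol, that range's farthest reach from its median; it is the correction's spread that the margin measures: how accurate the reaction energy is at this level is another matter. On this step, by the count of molecules alone, -28.9 kcal/mol plus 18.1 kcal/mol gives -10.8 kcal/mol, 0.3 kcal/mol from the computed -10.5 kcal/mol: inside the count's margin of 2.0 kcal/mol. With the class's median, -28.9 kcal/mol plus 18.4 kcal/mol, the estimate for this step, -10.5 kcal/mol, meets the computed value to the tenth; on this step the class's rule is the closer of the two.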